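A: How far does the barrier of this step differ from level to level?

B: Start with the bonds that have to be made and broken, read off the reaction as drawn: `N[CH:9]=[O:7].C[C:1](=O)[C:6](N)=O>>C[C:1](=O)[O:7][CH:9](N)[C:6](N)=O`. C9-C6 forms, C1-O7 forms, C1-C6 breaks, and C9-O7 drops to a single bond. Look at what each atom carries. In the left molecule, C9 has a double bond to O7, an amino group and a hydrogen. In the right molecule, C1 has a methyl group and a carbonyl oxygen and is bonded to C6, which has an amino group and a carbonyl oxygen of its own. In the product, C1 still has its methyl group and carbonyl oxygen, but its partner is O7. C9 is bonded to O7, the amino group, a hydrogen and C6. So two bonds form and one breaks, and all of this happens among C1, C6, C9 and O7. At the saddle point these reacting atoms form a ring of four atoms.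

The saddle point and the minima on both sides were optimised at B3LYP-D3(BJ)/def2-SVP in the gas phase. Every other level is a single point on those geometries. Two things are open. How high is the saddle point? And how far apart are the numbers from level to level?

For all that comes, barriers are counted from the separated molecules; unless something else is named they are given in electronic energy, in the gas phase, at B3LYP-D3(BJ)/def2-SVP.

Your question is about shifts, so take those now, one level at a time, and leave the barriers for the end. Begin with the level that shares its basis set with the optimisation: in electronic energy in the gas phase, the change from B3LYP-D3(BJ)/def2-SVP to B3LYP/def2-SVP//B3LYP-D3(BJ)/def2-SVP raises the barrier, counted from the separated molecules, by 5.7 kcal/mol. The next level has another name on both counts, functional and basis set, and here in electronic energy in the gas phase, the change from B3LYP-D3(BJ)/def2-SVP to M06-2X/def2-TZVP//B3LYP-D3(BJ)/def2-SVP raises the barrier, counted from the separated molecules, by 2.1 kcal/mol. The remaining level has that second basis set too, with a functional of its own, and in electronic energy in the gas phase, the change from B3LYP-D3(BJ)/def2-SVP to ωB97M-V/def2-TZVP//B3LYP-D3(BJ)/def2-SVP raises the barrier, counted from the separated molecules, by 3.4 kcal/mol.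

And the barriers themselves? Set side by side, the barrier in electronic energy above the separated molecules in the gas phase, always with the saddle point and the minima on both sides as optimised at B3LYP-D3(BJ)/def2-SVP, comes to 51.7 kcal/mol at B3LYP-D3(BJ)/def2-SVP, 57.5 kcal/mol at B3LYP/def2-SVP, 53.8 kcal/mol at M06-2X/def2-TZVP and 55.2 kcal/mol at ωB97M-V/def2-TZVP.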